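The frontier orbitals of two molecules open this case, and partner A is `[CH:9]#[C:1]Cc1c(F)c(F)c(F)c(F)c1F`, which bears C1 and C9, and partner B is `C[B:6](C)[Cl:7]`, which bears B6 and Cl7. On one side stand the HOMO of partner A at -7.3 eV at B3LYP-D3(BJ)/def2-SVP and the LUMO of partner A at -1.1 eV at B3LYP-D3(BJ)/def2-SVP. On the other stand the HOMO of partner B at -7.8 eV at B3LYP-D3(BJ)/def2-SVP and the LUMO of partner B at -0.7 eV at B3LYP-D3(BJ)/def2-SVP. Which partner, then, hands electrons to which? Two pairings are open, the filled orbital of either partner with the empty orbital of the other, and the gap from the HOMO of partner A to the LUMO of partner B at B3LYP-D3(BJ)/def2-SVP, 6.6 eV, and the gap from the HOMO of partner B to the LUMO of partner A at B3LYP-D3(BJ)/def2-SVP, 6.7 eV, are about the same. The question passes to the structures.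

The step as drawn is `Fc1c(F)c(F)c(C[C:1]#[CH:9])c(F)c1F.C[B:6](C)[Cl:7]>>C[B:6](C)/[CH:9]=[C:1](/Cc1c(F)c(F)c(F)c(F)c1F)[Cl:7]`. The step drawn here, read from left to right, is a haloboration of an alkyne, boron and the halogen adding to one side over four centres. C9 is the terminal alkyne carbon and carries the hydrogen. C1 is the inner alkyne carbon and carries a methylene group, which links it to a benzene ring with five fluorine atoms. B6 bears two methyl groups and Cl7. Two bonds form, C9-B6 and C1-Cl7, and one breaks, B6-Cl7. C9-C1 is triple on the left and double on the right. Cl7 leaves B6 and ends on C1, while B6 ends on C9. For what comes next, by bond order is meant the Wiberg bond order in the IAO basis, by charge the IAO charge, at B3LYP-D3(BJ)/def2-SVP. Do these three changes keep pace at the transition state, or does one bond run ahead of the others? And which partner gives electrons on the way there?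

The saddle point shows lengths of 1.71 Å for C9-B6 and 2.48 Å for C1-Cl7 and 2.02 Å for B6-Cl7 at the transition state. For comparison, the ends of the path have a C9-B6 distance of 1.57 Å at the product end of the path and a C1-Cl7 distance of 1.76 Å. The bond to be broken starts from a B6-Cl7 distance of 1.79 Å at the reactant end of the path.

How far has each bond come? C9-B6 stands at 62% of its change in bond order at the transition state, and B6-Cl7 stands at 40% of its change in bond order. C1-Cl7 stands at 20% of its change in bond order. Set side by side, at the transition state, C9-B6 is further along than C1-Cl7, and the bond order of C9-B6 at the transition state, 0.65, is larger than that of C1-Cl7, 0.21. Where does the saddle point lie between the two ends? On average the three forming and breaking bonds stand at 41% of their change in bond order at the transition state, and this is a central transition state.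

Now the electrons. Partner A has given up 0.31 e of charge at the transition state, and partner B has taken up 0.31 e of charge at the transition state. Among the atoms, C1 holds -0.02 e on C1 at the reactant end of the path and then 0.19 e on C1 at the transition state. Cl7 holds -0.12 e on Cl7 at the reactant end of the path and then -0.27 e on Cl7 at the transition state.

What moves at this point of the path? The saddle point has a single imaginary frequency of 304i cm-1. Of the stretching of the three forming and breaking bonds in the imaginary mode, C1-Cl7 makes up 65%.

How high is the climb, and where does the step end? Unless the sentence names something else, read every energy as electronic energy at ωB97M-V/def2-TZVP on geometries from B3LYP-D3(BJ)/def2-SVP in the gas phase and every barrier as measured from the complex of the two partners. The calculation gives a barrier that comes to 21.2 kcal/mol in electronic energy above the complex of the two partners at ωB97M-V/def2-TZVP//B3LYP-D3(BJ)/def2-SVP in the gas phase. The step closes with a reaction energy that comes to -7.9 kcal/mol in electronic energy between the minima at the two ends of the path at ωB97M-V/def2-TZVP//B3LYP-D3(BJ)/def2-SVP in the gas phase.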